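Which groups sit on or next to the reacting atoms of `CC(=O)OC[C:5](=O)[O:3]/[CH:8]=[CH:7]\[CH:1]=[N:4]\C>>CC(=O)OC[C:5](=O)[N:4](C)/[CH:1]=[CH:7]\[CH:8]=[O:3]`? C5 is a carbonyl carbon. It holds a doubly bonded oxygen of its own and a methylene carbon, and that methylene carries an acetoxy group. The third neighbour of C5 is O3, so C5 is the carbonyl carbon of an ester in the reactant. N4 is an imine nitrogen: it carries a methyl group and is doubly bonded to C1.

What lies between O3 and N4? Three carbons do, in the sequence C8, C7, C1. O3 sits on C8, C8 is doubly bonded to C7, and C7 is singly bonded to C1. Each of these three carbons carries one hydrogen and no other substituent. The chain from O3 to N4 is therefore open and unbranched as drawn.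

As drawn, from left to right, this step is a 1,5-shift of an acyl group from oxygen to nitrogen.

Which bonds form and which break? N4-C5 forms and O3-C5 breaks. These two bonds are the whole of the drawn exchange at C5, which keeps its carbonyl oxygen and its methylene on both sides of the arrow. The acetoxy group is drawn alike on both sides as well.

What becomes of the chain between the two heteroatoms? Its drawn bonds change in turn along its length. C8-O3 rises to a double bond. C7-C8 drops to a single bond. C1-C7 rises to a double bond. N4-C1 drops to a single bond.

What does the product bear at these atoms? N4 is now an amide nitrogen with three carbon neighbours: its methyl group, C5 and C1. C5 is the carbonyl carbon of that amide and still carries the methylene with its acetoxy group. C1 is doubly bonded to C7, and C7 is joined to C8. C8 is an aldehyde carbon, with O3 as its doubly bonded oxygen, and O3 has no other neighbour.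

How far a bond has come means the share that it has made of its change in Wiberg bond order between the path's two ends; energies are electronic, at B3LYP-D3(BJ)/def2-SVP, in the gas phase, counted from the minimum at the reactant end of the path. 8.8 kcal/mol up to the saddle point, -7.0 kcal/mol from end to end of the path. The saddle point in numbers: N4-C5 1.87 Å (bond order 0.45) and O3-C5 1.52 Å (bond order 0.72).

The 35 steps of its class, computed alike, have a median of 37% for how far the two forming and breaking bonds have come at the saddle point, and eight of ten lie between 31% and 41%; here it is 35% on the mean: this step lies inside that span. Cut in two at their median reaction energy, -6.4 kcal/mol, these steps part so: the more downhill half has its saddle points at a median of 35%, the other half at 37%: in this class the bonds have come less far at the saddle points of the more downhill steps; this step is of the more downhill half. From class to class: of the 167 classes computed alike, the third whose median reaction energies are the most downhill (-107.9 kcal/mol to -35.0 kcal/mol) has its classes' saddle points at a median of 26%, the middle third 39%, the third at the uphill end (-7.8 kcal/mol to +38.4 kcal/mol) 51%; this step's class, at -6.4 kcal/mol, is of the last third; for related steps textbooks know this direction, the more downhill the earlier the saddle point, as the Hammond postulate. In this step's class the bonds have come within 6 points of the class's median in eight of ten or more of the steps: so much to allow for on a next step of the class; less far the more downhill that next step is.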